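Start with the drawn structures: `C[NH:6][CH:3](C)[C:5](N)(N)[CH3:1]>>C[NH:6][C:5](N)(N)[CH:3](C)[CH3:1]`. On the left, C5 carries two amino groups and the methyl carbon C1, and it is bonded to C3. C3 carries the methylamino nitrogen N6, a second methyl group and a hydrogen. On the right, C5 carries three nitrogens, and C3 carries two methyl groups and its hydrogen. So C1 and N6 trade places across the C3-C5 bond, which stays in place. C5-C1 and C3-N6 break, while C3-C1 and C5-N6 form.

As a convention for all that comes, the charges are IAO charges and the bond orders are of Wiberg's kind, in the IAO basis.

From the structures one would expect both groups to bridge the C3-C5 bond at once. That arrangement should be electron-deficient and costly to reach. The forecaster reasoned that the lone pairs of the two amino groups on C5 would help as C1 departs. The forecaster judged that this help would lower the barrier somewhat and that the cost of the bridged structure would remain. The nitrogen bridge should be tight because the lone pair on N6 could donate into the forming bond. The forecaster expected C3-N6 to be the shorter of the two nitrogen distances. A stretched breaking bond should lose its order steeply, and a forming bond still short of its final length should carry less order. The forecaster concluded that C3-N6 would be further along than C5-N6.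

Now the transition state, where the reacting atoms form a ring of four atoms. The optimised structure has 2.23 Å for C3-C1 and 2.50 Å for C5-N6 and 2.42 Å for C5-C1 and 2.10 Å for C3-N6 at the transition state. For the breaking nitrogen bond, the forecast of 2.05 Å for C3-N6 came out 0.05 Å too short, which counts as a hit. The forecast of 2.15 Å for C5-N6 came out 0.35 Å too short.

How far has each bond come? On the nitrogen side, C3-N6 stands at 68% of its change in bond order, and C5-N6 stands at 7% of its change in bond order. The blind forecast that C3-N6 would be further along than C5-N6 at the transition state holds: at the transition state, C3-N6 is further along than C5-N6. On the methyl side, C5-C1 stands at 85% of its change in bond order at the transition state, while C3-C1 stands at 34% of its change in bond order. Across the whole ring, the four forming and breaking bonds have made 49% of their change in bond order on average, and this is a central transition state. The path runs in one stage, and along the path C3-N6 changes before C5-N6. For the bonds at C5, along the path C5-N6 lags behind C5-C1.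

How high is the climb to this structure? What follows is electronic energy at B3LYP-D3(BJ)/def2-SVP in the gas phase wherever nothing else is named, with each barrier counted from the minimum at the reactant end of the path. The calculation gives a barrier of 97.6 kcal/mol in electronic energy above the minimum at the reactant end of the path at B3LYP-D3(BJ)/def2-SVP in the gas phase. The blind forecast of 58.0 kcal/mol for the barrier in electronic energy above the minimum at the reactant end of the path at B3LYP-D3(BJ)/def2-SVP in the gas phase came out 39.6 kcal/mol too low.

Where does the step end? Past the transition state comes the product with its three nitrogens on C5, at a reaction energy of -2.6 kcal/mol in electronic energy between the minima at the two ends of the path at B3LYP-D3(BJ)/def2-SVP in the gas phase. For steps much like this one the more reliable ωB97M-V/def2-TZVP puts the barrier about 9 kcal/mol higher than B3LYP-D3(BJ)/def2-SVP does, which would make it about 107 kcal/mol for this step.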